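`c1ccc(O[C@@H:8]([CH2:4][CH:5]=[CH2:6])[CH:1]=[CH2:7])cc1>>c1ccc(O/[CH:8]=[CH:1]\[CH2:7][CH2:6][CH:5]=[CH2:4])cc1`

`FC(F)[C@@H:8]([CH2:4][CH:5]=[CH2:6])[CH:1]=[CH2:7]>>FC(F)/[CH:8]=[CH:1]\[CH2:7][CH2:6][CH:5]=[CH2:4]`

The two reactions drawn here belong to one class: read from left to right, each is a Cope rearrangement.

Both the phenoxy member and the difluoromethyl member share one six-carbon chain, running C7, C1, C8, C4, C5, C6. Each reactant is an open-chain diene: C7 is double-bonded to C1, C6 is double-bonded to C5, and the two alkene units are linked through C8 and C4. C4 is a plain methylene. C8 is the branch point, a stereocentre carrying one hydrogen and the group.

The bond changes are the same in both: C6-C7 forms and C4-C8 breaks. C5-C4 rises to a double bond and C8-C1 rises to a double bond. C6-C5 drops to a single bond and C1-C7 drops to a single bond.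

One thing differs, the group on C8. In the phenoxy member it is bound through oxygen to C8; in the difluoromethyl member it is bound through its own carbon, which holds two fluorines and one hydrogen. Either way it sits directly on an atom of the breaking bond.

Each product is again an open-chain diene. The group stays on C8, now part of the C8-C1 double bond, with the stereocentre gone. C7 and C6 are methylene links, and C5-C4 is the terminal alkene.

The two barriers have one kind of zero: the reactant at its lowest located minimum; every barrier below is an electronic energy at B3LYP-D3(BJ)/def2-SVP; each structure is the one optimised in the gas phase, and the solvent model is laid on it by a single point; which barrier is the lower is said only for gaps over 1.0 kcal/mol.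

The barriers in the gas phase are 31.3 kcal/mol for the phenoxy member and 32.9 kcal/mol for the difluoromethyl member: the phenoxy member has the lower one, by 1.6 kcal/mol.

For the phenoxy member the barrier in a conductor-like polarizable continuum model of toluene is 31.4 kcal/mol, for the difluoromethyl member it is 32.8 kcal/mol: the two lie 1.4 kcal/mol apart, and the phenoxy member has the lower barrier.

Between the gas phase and the conductor-like model of toluene the two barriers move by +0.1 kcal/mol (the phenoxy member) and -0.1 kcal/mol (the difluoromethyl member): the gap (the difluoromethyl member's barrier less the phenoxy member's) goes from +1.6 kcal/mol to +1.4 kcal/mol and so moves by 0.2 kcal/mol.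

Across 249 counted pairs of 192 reactions in this class, the median size of a barrier's move is 0.1 kcal/mol, that of a gap's move 0.1 kcal/mol; 0.3 kcal/mol or less holds for eight of ten gaps; 150 of the pairs have a gap that is called in the gas phase: in the conductor-like model of toluene the order is kept in 146 of these, turned round in none and too close to call in 4; this pair is among those counted.

Should a further pair of this class come up, the gap in the gas phase carries over to the conductor-like model of toluene as it is, within 0.3 kcal/mol in eight cases of ten; a barrier by itself moves by 0.1 kcal/mol in the median, no further than a gap (0.1 kcal/mol); none of these numbers says how accurate the continuum model is.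

The gap of this pair moves by 0.2 kcal/mol, which lies within the 0.3 kcal/mol of eight in ten; the order of the two holds, with the phenoxy member the lower in the gas phase as in the conductor-like model of toluene.

How often such an estimate holds was counted on some computed cases of the class; for further cases it may hold less often.

Outside that comparison, on the same geometries, the more reliable ωB97M-V/def2-TZVP gives gas-phase barriers of 38.4 kcal/mol for the phenoxy member and 38.8 kcal/mol for the difluoromethyl member. By those values the two barriers are too close to rank. In toluene, by the same solvent shifts as above, they become 38.5 kcal/mol for the phenoxy member and 38.7 kcal/mol for the difluoromethyl member, so there the two barriers are too close to rank.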